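Here is today's reaction, and I want you to read it the way a forecaster did, from the structures alone: `C/[N+:1]([CH2-:5])=[CH:7]/C.C[C:3](CC#N)=[CH2:4]>>C[N:1]1[CH2:5][C@:3](C)(CC#N)[CH2:4][C@@H:7]1C`.

The forecaster thought at once that N1, C5 and C7 carried no stabilizing groups. It reasoned that this dipole would be high-lying and reactive. What are you looking at? As drawn, from left to right, this step is a 1,3-dipolar cycloaddition of an azomethine ylide to an alkene. Partner A is `[CH2-:5]/[N+:1](C)=[CH:7]\C`, which bears N1, C5 and C7, and partner B is `[CH2:4]=[C:3](C)CC#N`, which bears C3 and C4.

You can read the rest off the drawing. Two bonds must form, C7-C4 and C5-C3, and they close a five-membered ring through N1. C7-N1 and C4-C3 each drop to a single bond. The alkene carries a methyl group and a cyanomethyl group on C3, and C4 is a bare methylene end.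

Now put yourself in the forecaster's chair. How high should the barrier be? The forecaster reasoned that the barrier would reflect the dipole's own reactivity and the distortion of both partners. It assumed that no strong electronic mismatch would add to that.

And the two forming bonds? The forecaster reasoned that C7-C4 would be the more advanced bond because C4 was an unsubstituted terminal carbon and C7 bore only a methyl group. It argued that C5-C3 would stay longer because C3 was becoming a quaternary center.

Where on the path should the saddle point lie? The forecaster expected an early transition state because the reaction should be strongly exothermic and the partners only mildly distorted.

Now we open the calculation. The setting, unless another is named: free energy (low modes after Grimme, 1 atm), ωB97M-V/def2-TZVP//B3LYP-D3(BJ)/def2-SVP, the gas phase, with a barrier measured from the separated molecules.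

How high is the climb, then? For this step the calculation gives a barrier of 18.0 kcal/mol at ωB97M-V/def2-TZVP//B3LYP-D3(BJ)/def2-SVP in the gas phase, in free energy (low modes after Grimme, 1 atm), above the separated molecules. The blind forecast of 23.0 kcal/mol for the barrier in free energy (low modes after Grimme, 1 atm) above the separated molecules at ωB97M-V/def2-TZVP//B3LYP-D3(BJ)/def2-SVP in the gas phase turned out 5.0 kcal/mol too high.

What does it cost to bend each partner into its shape at the saddle point? The electronic distortion energy of partner B at B3LYP-D3(BJ)/def2-SVP in the gas phase, 7.4 kcal/mol, is smaller than that of partner A, 9.1 kcal/mol. Once bent, the two meet with an electronic interaction energy of -18.2 kcal/mol between the two distorted partners at the transition state at B3LYP-D3(BJ)/def2-SVP in the gas phase. Over the whole step you then have a reaction energy of -52.2 kcal/mol at ωB97M-V/def2-TZVP//B3LYP-D3(BJ)/def2-SVP in the gas phase, in free energy (low modes after Grimme, 1 atm), between the separate, relaxed molecules of the two sides.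

Let us go to the geometry and take the bond at the methylene end of the alkene. The optimised structure has a C7-C4 distance of 2.47 Å at the transition state. The forecast of 2.20 Å for C7-C4 turned out 0.27 Å too short.

What about the other new bond? Here the saddle point shows a C5-C3 distance of 2.46 Å. The forecast of 2.45 Å for C5-C3 turned out 0.01 Å too short, which counts as a hit. Set the pair side by side and you see this: C7-C4 at the transition state, 2.47 Å, and C5-C3, 2.46 Å, are about the same. For comparison, the path closes with a C7-C4 distance of 1.56 Å at the product end of the path and a C5-C3 distance of 1.56 Å.

Distances are one measure, and electrons give you another. By bond order is meant the Wiberg bond order in the IAO basis, by charge the IAO charge, at B3LYP-D3(BJ)/def2-SVP.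

Which way does charge travel between the two molecules? Look at the flow: partner A has given up 0.16 e of charge at the transition state, and partner B has taken up 0.16 e of charge at the transition state.

How does the path run? The path has a single stage, and along the path C7-C4 and C5-C3 change together. Its balance comes out as a synchronicity of 0.99 at the transition state.

What of the bonds that were there from the start? In the saddle point you find a C7-N1 bond order of 1.33 at the transition state, a C4-C3 bond order of 1.63 and a C5-N1 bond order of 1.30.

And how far have the forming bonds come? The bond order of C7-C4 at the transition state, 0.26, and that of C5-C3, 0.25, are about the same. The two forming bonds have made 26% of their change in bond order on average at the transition state. The blind forecast that the transition state would be early holds: the saddle point is early.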